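`FC(F)(F)[C:5]([CH:1]=[C:8]=[O:7])=[O:9].Cl[C:10]#[CH:2]>>FC(F)(F)[c:5]1[cH:1][c:8](=[O:7])[cH:2][c:10](Cl)[o:9]1`

`Cl[C:5]([CH:1]=[C:8]=[O:7])=[O:9].Cl[C:10]#[CH:2]>>Cl[c:5]1[cH:1][c:8](=[O:7])[cH:2][c:10](Cl)[o:9]1`

The pair shown is made of two reactions of a single class: each time, from left to right as drawn, a [4+2] cycloaddition of an alpha-oxoketene with an alkyne to a 4H-pyran-4-one.

Only one thing changes between the two: the trifluoromethyl member has a trifluoromethyl group on C5, and the chloro member has a chlorine there. Left-hand side, both members: two separate molecules, the alpha-oxoketene and the alkyne, which has chlorine on C10 and hydrogen on C2. In the oxoketene, C5 holds O9 as a carbonyl and is joined to C1, and C1 is double-bonded to C8, which carries O7. Right-hand side: one molecule, a six-membered ring of O9, C5, C1, C8, C2 and C10, with O7 on C8 as the ring carbonyl. New on the right: O9-C10 forms and C8-C2 forms, and these two bonds close the ring. Gone from the left: the double bonds O9-C5 and C1-C8, each of which drops to a single bond, and the triple bond C10-C2, now a double bond. C5-C1 rises to a double bond. No atom pair loses its bond outright. Note for later: the varied group sits on C5 on each side, an atom whose bonds change: O9-C5 and C5-C1 both end there. C5 is also next to O9, one end of the new O9-C10 bond. C1 stands between C5 and C8, one end of the new C8-C2 bond.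

Which member has the lower, that is the more negative, reaction energy is said only for differences above 1.0 kcal/mol; both reaction energies are defined alike: the difference between the separate, relaxed molecules of the two sides, with the left-hand side subtracted; the same structures, those optimised at B3LYP-D3(BJ)/def2-SVP, are used at both levels; neither the kind of energy nor the medium changes: each number is an electronic reaction energy in the gas phase.

For the reaction energy at B3LYP-D3(BJ)/def2-SVP the calculation returns -66.7 kcal/mol for the trifluoromethyl member and -54.4 kcal/mol for the chloro member: the trifluoromethyl member is lower in reaction energy by 12.3 kcal/mol.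

At B3LYP-D3(BJ)/def2-TZVP, -59.5 kcal/mol is computed as the reaction energy of the trifluoromethyl member, -48.2 kcal/mol as that of the chloro member; the difference comes to 11.3 kcal/mol, and the lower value belongs to the trifluoromethyl member.

The chloro member's reaction energy less the trifluoromethyl member's equals the energy of an exchange on paper, in which the chloro member's reaction runs forwards and the trifluoromethyl member's backwards.

The trifluoromethyl member's reaction energy shifts by +7.2 kcal/mol between B3LYP-D3(BJ)/def2-SVP and B3LYP-D3(BJ)/def2-TZVP; the chloro member's shifts by +6.2 kcal/mol; the difference reads +12.3 kcal/mol at B3LYP-D3(BJ)/def2-SVP and +11.3 kcal/mol at B3LYP-D3(BJ)/def2-TZVP and so changes by 1.0 kcal/mol.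

For 335 counted pairs from 231 reactions of the class, 0.3 kcal/mol is the median size of a difference's change, 7.8 kcal/mol that of a reaction energy's shift; in eight pairs out of ten the change is 0.7 kcal/mol or less; a lower member is named at B3LYP-D3(BJ)/def2-SVP in 218 pairs; at B3LYP-D3(BJ)/def2-TZVP that member stays lower in 211, gives way in none, and the call is too close in 7; this pair was itself counted for the class.

On a further pair from this class, carry the difference at B3LYP-D3(BJ)/def2-SVP over unchanged; eight times out of ten the difference at B3LYP-D3(BJ)/def2-TZVP lies within 0.7 kcal/mol of that; the lower member stays the lower in 211 of 218 pairs that can be ranked; single reaction energies are shifted at least twice as much, 7.8 kcal/mol against 0.3 kcal/mol in the median; the 0.7 kcal/mol reflects how the differences scatter, not how accurate either level is.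

This pair's own difference changes by 1.0 kcal/mol between the two settings, outside the rule's 0.7 kcal/mol; and the trifluoromethyl member keeps the lower reaction energy from B3LYP-D3(BJ)/def2-SVP to B3LYP-D3(BJ)/def2-TZVP.

How often such an estimate holds was counted on some computed cases of the class; for further cases it may hold less often.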